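Look with me at the groups on the reacting atoms of this step: `C[C:5]1=[C:4](F)[CH2:6][C:8](=O)[O:1][CH2:7]1>>C[C:5]([C:4](F)=[CH2:6])=[CH2:7].O=[C:8]=[O:1]`. What does the left side hold? It holds a six-membered ring that contains an ester group. C8 is the carbonyl carbon of that ester: it bears a carbonyl oxygen that is no ring member, and it is bonded to O1, the ester oxygen inside the ring. C6 is a methylene group between C8 and C4. C7 is a second methylene group, between O1 and C5. C4 carries the fluorine, C5 carries the methyl group, and a double bond joins C4 to C5. So a methylene group stands on each side between the ester link and the ring's carbon-carbon double bond.

What has to change to reach the right side? Two bonds break, C6-C8 and C7-O1, and these are the two single bonds that tie the ester link to the carbon frame. That frees a fragment of three atoms: C8, O1 and the carbonyl oxygen. O1-C8 rises to a double bond, so C8 ends up with two doubly bonded oxygens, and the fragment is carbon dioxide. What is left of the ring? A chain of four carbons, in the order C6, C4, C5, C7. C6-C4 rises to a double bond. C5-C7 rises to a double bond. C4-C5 drops to a single bond. The fluorine stays on C4 and the methyl group stays on C5, and the product is an open-chain diene with a methylene end on each side. Do any two atoms become newly bonded? None do: apart from the two bonds that break, each change is a change of order between atoms that are already neighbours. All of this belongs to one reaction step, with one saddle point between the two sides. How high is it?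

No structure was relaxed in a solvent: each number there rests on single points at the gas-phase geometries and is set against the gas phase; energies are electronic, at B3LYP-D3(BJ)/def2-SVP, the barrier counted from the minimum at the reactant end of the path; 0.5 kcal/mol or less counts as about the same. The calculation finds a barrier of 38.5 kcal/mol in the gas phase. In acetonitrile the conductor-like model lowers the barrier by 3.3 kcal/mol and SMD lowers it by 2.5 kcal/mol. In toluene the conductor-like model lowers the barrier by 1.7 kcal/mol and SMD lowers it by 0.9 kcal/mol. Of the two solvents in the conductor-like model, acetonitrile gives the lower barrier, by 1.6 kcal/mol. By charge is meant the IAO charge. The labelled atoms are the six ring atoms as drawn, C4, C5, C6, C7, C8 and O1, and at them C6-C8 and C7-O1 break, C6-C4, C5-C7 and O1-C8 each rise to a double bond, and C4-C5 drops to a single bond. At the transition state the labelled atoms bear 0.30 e more charge, signs aside, than at the reactant end of the path. Take the 2,962 steps computed alike whose labelled atoms bear over 0.10 e more charge, signs aside, at the transition state: in every 100 of them acetonitrile in the conductor-like model lowers the barrier in 71, leaves it about the same in 20 and raises it in 9; this step is among the 71 with the lower barrier; in SMD acetonitrile lowers this step's barrier.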